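Question: for the step `N[NH:8][C:5](=[CH2:2])[CH2:3]O>>N[NH2+:8][C:5](=[CH2:2])[CH-:3]O`, how high is the barrier, how long are the two changing bonds to hydrogen at the saddle point, and where on the path does the saddle point lie?

The forecaster thought at once of an internal proton shift. In the reactant `[CH2:2]=[C:5]([CH2:3]O)[NH:8]N`, H3 sits on the saturated carbon C3, which also carries the hydroxyl group. In the product `[CH2:2]=[C:5]([CH-:3]O)[NH2+:8]N`, the same hydrogen sits on the hydrazine nitrogen N8. C3-H3 breaks and N8-H3 forms. As drawn, the product bears a formal negative charge on C3 and a formal positive charge on N8. Both C3 and N8 are bonded to C5, so the reacting atoms C3, C5, N8 and H3 make a ring of four.

The forecaster reasoned that a hydrogen crossing such a ring would travel on a bent line. It reasoned that the orbitals of the two ends could then not line up with the hydrogen, and that bonding at the saddle point would be poor. A shift of this kind was therefore expected to be costly in itself. The forecaster argued further that separating charge with nothing around the molecule to support the ammonium centre should be very unfavourable. It thought that spreading the negative charge from C3 toward C2 could soften this cost. It also thought that an oxygen next to the carbanion would work against it through repulsion of lone pairs. The amino group on N8 was expected to give the positive charge no support. The forecaster concluded that the barrier would be governed by the cost of reaching the product and would sit somewhat above it. The forecaster inferred that the saddle point should lie toward the product side. The carbon-hydrogen bond was expected to be clearly stretched there, and the forecaster pictured the nitrogen-hydrogen bond as already near its final length.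

Now the calculation, geometry first. The bond that breaks starts as C3-H3 at 1.11 Å at the reactant end of the path, and the bond that forms ends as N8-H3 at 1.03 Å at the product end of the path. Between these ends, the calculation gives 1.20 Å for N8-H3 and 1.66 Å for C3-H3 at the transition state. As to the course of the change, along the path the bonds change in one stage.

For the electronic side of the saddle point, the charges are IAO charges and the bond orders are of Wiberg's kind, in the IAO basis, at B3LYP-D3(BJ)/def2-SVP. The calculation gives N8-H3 with a bond order of 0.53 at the transition state and C3-H3 with a bond order of 0.29. Counted against the ends of the path, on average the two forming and breaking bonds stand at 65% of their change in bond order. The carbon skeleton takes part as well: the calculation gives C3-C5 with a bond order of 1.19 and C5-C2 with a bond order of 1.70. The charge on the carbon that gives up its hydrogen goes from -0.04 e on C3 at the reactant end of the path to -0.23 e on C3 at the transition state.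

The energies need a convention: barriers are counted from the minimum at the reactant end of the path; unless something else is named they are given in electronic energy, in the gas phase, at ωB97M-V/def2-TZVP//B3LYP-D3(BJ)/def2-SVP. For the climb the calculation gives a barrier of 71.7 kcal/mol in electronic energy above the minimum at the reactant end of the path at ωB97M-V/def2-TZVP//B3LYP-D3(BJ)/def2-SVP in the gas phase. For the whole step it gives a reaction energy of 60.2 kcal/mol in electronic energy between the minima at the two ends of the path at ωB97M-V/def2-TZVP//B3LYP-D3(BJ)/def2-SVP in the gas phase.

The verdicts go item by item. On the place of the saddle point along the path, the blind forecast that the transition state would be late holds: the saddle point is late. On the bond to nitrogen, the blind forecast of 1.27 Å for N8-H3 at the transition state came out 0.07 Å too long, which counts as a hit. On the bond to carbon, the forecast of 1.48 Å for C3-H3 came out 0.18 Å too short. On the height of the climb, the blind forecast of 60.0 kcal/mol for the barrier in electronic energy above the minimum at the reactant end of the path at ωB97M-V/def2-TZVP//B3LYP-D3(BJ)/def2-SVP in the gas phase came out 11.7 kcal/mol too low.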